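The question is how high the barrier of the step `c1cccc2c1CN(CC2)C(=O)c1cc[c:3]([cH:5][cH:2]1)Oc1ccccc1.[CH3:9]>>C1(C(N2Cc3ccccc3CC2)=O)[CH:2][C@@H:5]([CH3:9])[C:3](Oc2ccccc2)=CC=1` stands and how long C5-C9 is at its transition state.

The forecaster thought that the cost should come mainly from disturbing the aromatic sextet of the attacked ring. It reasoned that the developing C5-C9 bond would repay this cost only partly at the saddle point. The forecaster reasoned that the unpaired electron of the adduct would spread over C3, C2 and the ring carbon para to C5. It concluded that the amide-bearing carbon would carry no spin, and it judged that the carbonyl group would act only through a weak inductive pull. The forecaster expected this pull to make the ring slightly more receptive to a methyl radical than benzene would be. The phenoxy oxygen on C3 should give the adduct a small three-electron stabilization, and that should bring the barrier slightly down. The forecaster also expected some repulsion from this oxygen beside C5, but it judged the methyl radical small. On balance the forecaster expected a barrier close to that of methyl radical addition to benzene, or slightly below it. It expected a long C5-C9 bond at the transition state, since it pictured an early addition.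

The drawing shows an addition of a small carbon radical to a carbon of a six-membered aromatic ring. In the drawn product C5 carries C9 and a hydrogen, and C5-C9 is the one bond that forms. C2-C5 and C5-C3 drop to single bonds in the drawn product, and C3 keeps the phenoxy group.

The zero is the separate molecules, in gas-phase electronic energy. A neural network potential named OrbMol v2 gave both geometries and energies.

How large is the barrier? The computation finds a barrier that comes to 7.4 kcal/mol. The blind guess of 8.5 kcal/mol for the barrier was 1.1 kcal/mol too high. The energy of the whole step comes out as a -18.0 kcal/mol reaction energy between the separated, relaxed molecules of both sides. The barrier is that of a single initial conformer.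

Now the two ring bonds at C5. The optimised structures have C2-C5 at 1.38 Å at the reactant end and a C5-C3 distance of 1.39 Å at the reactant end of the path. Next stand a C2-C5 distance of 1.41 Å at the saddle and a C5-C3 distance of 1.41 Å in the transition state. Then come a C2-C5 distance of 1.50 Å at the path's end and a C5-C3 distance of 1.50 Å at the product end of the path.

How long is the new bond? The computed geometries give C5-C9 measuring 1.54 Å at the end of the path and a C5-C9 distance of 2.18 Å at the saddle. The forecast of 2.27 Å for C5-C9 lay 0.09 Å too long. The potential was fitted to ωB97M-V with def2-TZVPD. The energy of the separated reactants was raised by four tenths of a kcal/mol, a correction fitted to DFT on similar steps.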